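Start with what you can read off the drawing: `[CH:6]#[N+:8][O-:5].CC(=O)/[CH:4]=[CH:1]/C(C)C>>CC(=O)[C@H:4]1[CH:6]=[N:8][O:5][C@@H:1]1C(C)C`. What sits on the atoms that react? On the left stands the nitrile oxide, a chain of three heavy atoms: C6, N8 and O5. C6 carries one hydrogen and nothing else, N8 bears the formal positive charge, and O5 bears the formal negative charge. As drawn, a triple bond joins C6 to N8, and a single bond joins N8 to O5. Beside it stands the alkene, with a double bond between C4 and C1. C4 carries one hydrogen and the acetyl group, attached through its carbonyl carbon. C1 carries one hydrogen and the isopropyl group. The acetyl and isopropyl groups are drawn trans across the double bond.

Which ends pair up? The right side of the arrow tells you. There C6 is bonded to C4, so the carbon end of the chain joins the carbon with the acetyl group. O5 is bonded to C1, so the oxygen end joins the carbon with the isopropyl group. Now walk round the product ring: C4, C6, N8, O5, C1, and back to C4. That makes five ring atoms, with the acetyl group on C4 and the isopropyl group on C1, both outside the ring. C6 keeps its hydrogen, and the product as drawn has no formal charges.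

What happens to the bonds? C6-C4 forms and O5-C1 forms in the same step. C4-C1 drops to a single bond, and C6-N8 drops to a double bond. At the saddle point the reacting atoms form a ring of five atoms, and the acetyl group's carbonyl is s-trans to the reacting C4-C1 double bond. How high is that saddle point?

No structure was relaxed in a solvent: each number there rests on single points at the gas-phase geometries and is set against the gas phase; energies are electronic, at B3LYP-D3(BJ)/def2-SVP, the barrier counted from the complex of the two partners; 0.5 kcal/mol or less counts as about the same. The calculation gives this step a barrier of 15.2 kcal/mol in the gas phase. In the conductor-like model acetonitrile lowers the barrier by 0.3 kcal/mol and toluene lowers it by 0.1 kcal/mol: both count as about the same as in the gas phase. In SMD acetonitrile lowers the barrier by 0.5 kcal/mol and toluene leaves it unchanged to the tenth of a kcal/mol: both count as about the same as in the gas phase. The conductor-like model and SMD lie within 0.5 kcal/mol of each other in the barrier, for each solvent. By charge is meant the IAO charge. The labelled atoms are C1 and C4 of the alkene and C6, N8 and O5 of the nitrile oxide: C6-C4 and O5-C1 form at them, C4-C1 drops to a single bond, C6-N8 drops to a double bond, and N8-O5 is drawn single on both sides. The labelled atoms bear 0.21 e less charge, whatever its sign, at the transition state than at the reactant end of the path. In every 100 steps computed alike whose labelled atoms bear over 0.10 e less charge, signs aside, at the transition state, acetonitrile in the conductor-like model lowers the barrier in 30, raises it in 35 and leaves it about the same in 35: this step belongs to the 35 with about the same barrier; in SMD acetonitrile leaves this step's barrier about the same.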